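Start with the groups you can read off the reaction as drawn: `CN[CH:6]([NH2:3])[CH2:9]C.C=[C:5]=[NH:7]>>[H]/[N:3]=[CH:6]\NC.C=[C:5]([NH2:7])[CH2:9]C`. Take the left-hand molecule, `CN[CH:6]([NH2:3])[CH2:9]C`. What sits on C6? Four things: a hydrogen, a methylamino group, an amino group whose nitrogen is N3, and an ethyl group attached through its methylene carbon C9. H3 is one of the two hydrogens on N3. And the partner, `C=[C:5]=[NH:7]`? It is a ketenimine: a terminal methylene group is doubly bonded to C5, and C5 is doubly bonded to N7, which bears one hydrogen. C5 stands in the middle of that chain and carries no hydrogen. You are looking at one reaction step. Its class: steps of two public data sets, computed anew, in which bonds between the same elements form, break and change their order in the same pattern.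

Which bonds change? Two bonds form, C9-C5 and N7-H3, and two break, C9-C6 and H3-N3. The ethyl group leaves C6 and arrives on C5, while H3 passes from N3 to N7 in the same step. C6-N3 rises to a double bond, and C5-N7 drops to a single bond. Where do these atoms meet? At the saddle point the reacting atoms form a ring of six atoms: N3, H3, N7, C5, C9 and C6. And what comes out? One product is the amidine `[H]/[N:3]=[CH:6]\NC`, in which C6 now bears a double bond to N3 and N3 keeps one hydrogen. The other is the enamine `C=[C:5]([NH2:7])[CH2:9]C`, in which C5 now bears the ethyl group and an amino group, with its double bond to the terminal methylene still in place.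

The geometries come from B3LYP-D3(BJ)/def2-SVP; the barriers, electronic energies in the gas phase, count from the separated molecules. From B3LYP/def2-SVP to B3LYP-D3(BJ)/def2-SVP this step's barrier goes from 70.2 kcal/mol to 62.0 kcal/mol: by -8.2 kcal/mol. The class's own record, 88 steps computed alike: a median move of -7.2 kcal/mol, eight of ten from -8.4 kcal/mol to -5.7 kcal/mol: this step lies inside that span. In eight of ten or more of these steps the class's median, added to the barrier at B3LYP/def2-SVP, gave the barrier at B3LYP-D3(BJ)/def2-SVP to within 1.5 kcal/mol: on a next step of the class computed alike allow for that much. For this step the sum is 63.0 kcal/mol and the barrier at B3LYP-D3(BJ)/def2-SVP 62.0 kcal/mol: 1.0 kcal/mol apart, within the allowance; taken as it is, the barrier at B3LYP/def2-SVP misses that at B3LYP-D3(BJ)/def2-SVP by 8.2 kcal/mol; this step is itself among the 88 steps counted.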